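Here is compound P, `N#Cc1cc(S(=O)(=O)Nc2ncc(Cl)s2)ccc1[O:8][c:1]1cnc(C(F)(F)F)[cH:7][c:5]1-[c:6]1[n:4]([CH3:9])nc[cH:10]1`. Start at the chlorine on the thiazole ring at one end of the drawing, step through the sulfonamide nitrogen and sulfur onto the benzene ring with its nitrile, then cross the linking oxygen onto the pyridine ring, which also carries a trifluoromethyl group. Walk one atom round that ring to C5, and there is the moving part, the single bond C6-C5 out to a pyrazole ring.

OrbMol v2 (a neural network potential) yielded both geometries and energies.

Here is compound Q, `CCN(CC)C(=O)c1cc[c:13]([O:16]CC)[c:15](-[c:14]2[c:12](C)cc3c(N)nc(N)nc3[cH:18]2)[cH:17]1`. Start this time at the diethylamide, cross its carbonyl carbon onto a benzene ring, and go round that ring to C15. The bond C15-C14 leads to the benzene half of a fused pair of rings, and the other half of that pair is a pyrimidine ring with two amino groups, out at the far end of the molecule.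

Both moving parts are single bonds joining two ring carbons, with a ring atom on either side of the bond at each end.

The step, each time, is a rotation around the bond linking two aromatic rings, through the flat form.

They part on ring size. The bond in compound P joins a six-membered ring to a five-membered ring, whereas the one in compound Q joins a six-membered ring to a fused pair.

Take compound P first and list what sits at its moving part. Of the four atoms beside the axis of compound P, C10 bears a hydrogen, N4 bears a methyl group, C7 bears a hydrogen and C1 bears an ether oxygen. In the flat form of compound P N4 lines up with C7, and C10 with C1. The angle between the two ring planes of compound P moves from about 45° through 2° at the top of the barrier to about 50°. The dihedral angle N4-C6-C5-C1 of compound P measures -179° at the top of the barrier. Where N4 of compound P passes C7, the nearest approach is H9···H7 at 2.06 Å. Where C10 of compound P passes C1, H10···O8 closes to 2.23 Å at the top of the barrier. C6-C5 of compound P stays at 1.47 Å throughout. The angle C6-C5-C1 of compound P stays at 122° throughout.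

Now put energies on that path.

Barriers count from the first minimum, as gas-phase electronic energy.

The path climbs to a saddle point 4.9 kcal/mol above the start for compound P.

A single starting conformer stands behind each barrier.

The step of compound P ends 1.5 kcal/mol above its start. That leaves 3.4 kcal/mol for the reverse step of compound P.

The potential aims to copy ωB97M-V in def2-TZVPD.

Turn to compound Q and read its atoms in the same order. Around C15-C14 of compound Q, C13 bears an ether oxygen, C17 bears a hydrogen, C12 bears a methyl group and C18 bears a hydrogen. In the flat form of compound Q C13 lines up with C18, and C17 with C12. The twist of one ring against the other of compound Q moves from about 70° through 0° at the top of the barrier to about 70°. At the top of the barrier, where C13 of compound Q meets C18, O16···H18 is down to 1.92 Å. The path here takes a climb of 14.6 kcal/mol to the saddle point for compound Q.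

A single way over the top was located per molecule, and more may exist.

End minus start of compound Q comes to 0.2 kcal/mol, and the two count as level.

Compound P passes over a barrier 9.7 kcal/mol lower than that of compound Q.

Before you read that gap as a verdict on the two bonds, look again at both drawings from end to end, with their different rings and different groups.

These are different molecules, so a gap in barrier need not come from the axis alone.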